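I look at the reacting atoms and their neighbours. On the left of `CC/[CH:8]=[N+:7](/C)[O-:4].CS[C:2]#[C:9]C>>CC[C@@H:8]1[N:7](C)[O:4][C:9](C)=[C:2]1SC`, C8 bears an ethyl group and one hydrogen and is double-bonded to N7. N7 bears a methyl group and O4, and it carries the formal plus charge, while O4 carries the formal minus charge. In the second molecule, C2 and C9 are joined by a triple bond. C2 bears a methylthio group and C9 bears a methyl group. On the right, C8-C2 is a new bond and O4-C9 is a new bond. C8-N7 drops to a single bond, and C2-C9 drops to a double bond. The product has a ring of five atoms.

The step drawn here, read from left to right, is a 1,3-dipolar cycloaddition of a nitrone to an alkyne.

Now the questions. Which number do I call the barrier? How far does it move from one kind of energy to the next? From which zero do I count? The saddle point stays the same throughout, and I change only the way I count. I need a convention before I write anything down. Unless something else is named, barriers are counted from the separated molecules and given in electronic energy, in the gas phase, at ωB97M-V/def2-TZVP//B3LYP-D3(BJ)/def2-SVP.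

I begin with the bare electronic energy, where the calculation arrives at a barrier that comes to 11.5 kcal/mol in electronic energy above the separated molecules at ωB97M-V/def2-TZVP//B3LYP-D3(BJ)/def2-SVP in the gas phase. Then I bring in the vibrations at their lowest level, and my note reads a barrier that comes to 12.5 kcal/mol in electronic energy with zero-point energy above the separated molecules at ωB97M-V/def2-TZVP//B3LYP-D3(BJ)/def2-SVP in the gas phase.

The enthalpy of activation is the heat content of the saddle point minus that of the starting molecules at a given temperature. For this step I write down a barrier that comes to 12.0 kcal/mol in enthalpy above the separated molecules at ωB97M-V/def2-TZVP//B3LYP-D3(BJ)/def2-SVP in the gas phase. The barrier, counted from the separated molecules, moves by 0.5 kcal/mol when enthalpy takes the place of electronic energy at B3LYP-D3(BJ)/def2-SVP in the gas phase: the two values count as about the same.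

Now free energy. The harmonic treatment at the gas standard state yields a barrier that comes to 26.6 kcal/mol in free energy (harmonic, 1 atm) above the separated molecules at ωB97M-V/def2-TZVP//B3LYP-D3(BJ)/def2-SVP in the gas phase. The barrier, counted from the separated molecules, rises by 15.1 kcal/mol when free energy (harmonic, 1 atm) takes the place of electronic energy at B3LYP-D3(BJ)/def2-SVP in the gas phase. I change the treatment of the low modes, and I have a barrier that comes to 26.5 kcal/mol in free energy (low modes after Grimme, 1 atm) above the separated molecules at ωB97M-V/def2-TZVP//B3LYP-D3(BJ)/def2-SVP in the gas phase. I change the standard state as well, and I arrive at a barrier that comes to 24.6 kcal/mol in free energy (low modes after Grimme, 1 M) above the separated molecules at ωB97M-V/def2-TZVP//B3LYP-D3(BJ)/def2-SVP in the gas phase. The barrier, counted from the separated molecules, rises by 13.1 kcal/mol when free energy (low modes after Grimme, 1 M) takes the place of electronic energy at B3LYP-D3(BJ)/def2-SVP in the gas phase.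

That settles the kinds of energy. The zero is still open. Until now I have counted from the separated molecules. The two partners also form a complex at the reactant end of the path, and that minimum is a starting point of its own. From there the calculation has a barrier that comes to 18.4 kcal/mol in electronic energy above the complex of the two partners at ωB97M-V/def2-TZVP//B3LYP-D3(BJ)/def2-SVP in the gas phase. In free energy I note a barrier that comes to 20.2 kcal/mol in free energy (low modes after Grimme, 1 M) above the complex of the two partners at ωB97M-V/def2-TZVP//B3LYP-D3(BJ)/def2-SVP in the gas phase. How far apart do the two zeros lie? Counted from the complex of the two partners the barrier in electronic energy at B3LYP-D3(BJ)/def2-SVP in the gas phase is 9.0 kcal/mol higher than counted from the separated molecules. One caution: in a basis of this size each partner borrows the other's basis functions once the two are close, which lowers the complex and the transition state by a few kcal/mol against the separated molecules (basis-set superposition).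

Where does the step lead? I go to the ring at the far end of the path. The step has a reaction energy of -41.5 kcal/mol in electronic energy between the minima at the two ends of the path at B3LYP-D3(BJ)/def2-SVP in the gas phase. The path also shows a reaction energy of -44.5 kcal/mol in electronic energy between the minima at the two ends of the path at ωB97M-V/def2-TZVP//B3LYP-D3(BJ)/def2-SVP in the gas phase.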